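Start with what is drawn in `CC(C)(C)O[C@H:7]([CH:8]=[CH2:9])[O:6][C:4]#[N:1]`. C7 carries four different things: a hydrogen, the tert-butoxy oxygen, the vinyl group C8-C9, and O6 of the cyanate group. O6 is joined to C4, and C4 is triply bonded to the terminal N1. C9 is an unsubstituted methylene end.

Which bonds must change to reach `CC(C)(C)O/[CH:7]=[CH:8]/[CH2:9][N:1]=[C:4]=[O:6]`? N1-C9 forms and O6-C7 breaks. C7-C8 rises to a double bond, while C8-C9 drops to a single bond. Within the three-atom unit, C4-O6 rises to a double bond, while N1-C4 drops to a double bond. The reacting atoms N1, C4, O6, C7, C8 and C9 form a ring of six atoms at the transition state.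

How high should the climb be? The forecaster reasoned that a cyclic shift of this kind would need no charged intermediate. It reasoned that the lone pairs of the tert-butoxy oxygen should weaken the departing bond at C7 and should steady any positive character that might develop there. The forecaster thought that the open methylene end would let the nitrogen close its bond easily.

What of the energy balance? The forecaster expected the nitrogen-bound cumulene to be the much more stable arrangement. The new alkene, next to the ether oxygen, was expected to add some further stabilisation.

An energy needs its convention: the level is ωB97M-V/def2-TZVP//B3LYP-D3(BJ)/def2-SVP in the gas phase and the energies are given in electronic energy, unless something else is named; a barrier is counted from the reactant at its lowest located minimum.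

For the saddle point the calculation finds a barrier in electronic energy above the reactant at its lowest located minimum at ωB97M-V/def2-TZVP//B3LYP-D3(BJ)/def2-SVP in the gas phase that comes to 10.4 kcal/mol. The blind forecast of 18.0 kcal/mol for the barrier in electronic energy above the reactant at its lowest located minimum at ωB97M-V/def2-TZVP//B3LYP-D3(BJ)/def2-SVP in the gas phase came out 7.6 kcal/mol too high.

Where else can the count begin? Following the path back from the saddle point leads to a minimum of its own, and from it one obtains a barrier in electronic energy above the minimum at the reactant end of the path at ωB97M-V/def2-TZVP//B3LYP-D3(BJ)/def2-SVP in the gas phase that comes to 9.9 kcal/mol.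

What do other levels make of the same geometries? Set side by side, on the geometries optimised at B3LYP-D3(BJ)/def2-SVP, the saddle point's and those of the minima on both sides, the barrier in electronic energy above the reactant at its lowest located minimum in the gas phase comes to 5.3 kcal/mol at B3LYP-D3(BJ)/def2-SVP, 6.4 kcal/mol at B3LYP/6-31G(d), 13.6 kcal/mol at M06-2X/6-31G(d), 11.0 kcal/mol at ωB97X-D/def2-SVP and 10.4 kcal/mol at ωB97M-V/def2-TZVP. Against the geometry's own level, going from B3LYP-D3(BJ)/def2-SVP to B3LYP/6-31G(d)//B3LYP-D3(BJ)/def2-SVP, in electronic energy in the gas phase, raises the barrier, counted from the reactant at its lowest located minimum, by 1.1 kcal/mol. With another functional, going from B3LYP-D3(BJ)/def2-SVP to M06-2X/6-31G(d)//B3LYP-D3(BJ)/def2-SVP, in electronic energy in the gas phase, raises the barrier, counted from the reactant at its lowest located minimum, by 8.2 kcal/mol. Finally, going from B3LYP-D3(BJ)/def2-SVP to ωB97X-D/def2-SVP//B3LYP-D3(BJ)/def2-SVP, in electronic energy in the gas phase, raises the barrier, counted from the reactant at its lowest located minimum, by 5.7 kcal/mol.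

That leaves the balance between the two sides, computed as a reaction energy of -22.8 kcal/mol in electronic energy between the separate, relaxed molecules of the two sides at ωB97M-V/def2-TZVP//B3LYP-D3(BJ)/def2-SVP in the gas phase. On this quantity, the blind forecast of -22.0 kcal/mol for the reaction energy in electronic energy between the separate, relaxed molecules of the two sides at ωB97M-V/def2-TZVP//B3LYP-D3(BJ)/def2-SVP in the gas phase came out 0.8 kcal/mol too high, which counts as a hit.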